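The question is which bonds change in `CC[C:8](C)=[C:7]=O.CC(C)[CH:6]=[O:4]>>CC[C@:8]1(C)[C:7](=O)[O:4][C@H:6]1C(C)C` and what barrier the calculation finds for this step.

On the left stand two molecules. In the ketene, C8 carries an ethyl group and a methyl group and is joined by a double bond to C7. C7 has a second double bond, to its own oxygen, so it is a carbon with two double bonds and no further substituent. In the aldehyde, C6 carries one hydrogen and an isopropyl group and is joined by a double bond to O4. Neither molecule bears a formal charge.

On the right stands one molecule, and every atom of both starting molecules is in it: nothing leaves and no hydrogen moves. In its ring, C8 is bonded to C7, C7 to O4, O4 to C6, and C6 to C8. The drawn product thus has a four-membered ring of three carbons and one oxygen.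

Setting the two sides against each other gives the changes. C8-C6 forms, a new carbon-carbon bond, and C7-O4 forms, a new carbon-oxygen bond. C8-C7 drops to a single bond. C6-O4 drops to a single bond. All four changes belong to the same step. The oxygen on C7 keeps its double bond, so C7 is the carbonyl carbon of a cyclic ester, with O4 as the ring oxygen. C8 keeps its ethyl and methyl groups and now has four carbon neighbours. C6 keeps its hydrogen and its isopropyl group.

Each number in a solvent rests on single points at the gas-phase geometries, in electronic energy at B3LYP-D3(BJ)/def2-SVP, and is set against the gas phase; the barrier is counted from the complex of the two partners; up to 0.5 kcal/mol counts as about the same. The calculation finds a barrier of 27.4 kcal/mol in the gas phase. For acetonitrile, the conductor-like model lowers the barrier by 1.0 kcal/mol; SMD lowers it by 1.1 kcal/mol. For toluene, the conductor-like model lowers the barrier by 0.5 kcal/mol; SMD lowers it by 0.5 kcal/mol: both count as about the same as in the gas phase. In the conductor-like model the barrier comes out about the same in acetonitrile and in toluene: 0.5 kcal/mol apart. By charge is meant the IAO charge. The labelled atoms are C8, the ketene carbon bearing the ethyl and methyl groups; C7, the ketene carbon bearing the oxygen; C6, the aldehyde carbon; and O4, the aldehyde oxygen: C8-C6 and C7-O4 form, and C8-C7 and C6-O4 each drop to a single bond. The labelled atoms bear about as much charge, whatever its sign, at the transition state as at the reactant end of the path: within 0.10 e. Of every 100 of the 8,461 steps computed alike whose labelled atoms bear about as much charge, signs aside, at the transition state, within 0.10 e, acetonitrile in the conductor-like model lowers the barrier in 54, leaves it about the same in 33 and raises it in 13: this step is one of the 54 with the lower barrier; in SMD acetonitrile lowers this step's barrier.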